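How high is the barrier for this step, and what do its bonds look like at the saddle point?

Let us go patiently, and start with the drawing: `c1c(-c2ccc3c(c2)CC[C@@H:6](CN(C)C)[C@@:2]3([O:4][C:5](C)=[O:8])c2cccc(O)c2)ccc(c1)C(F)(F)F>>[OH:8][C:5](C)=[O:4].c1cc(-c2ccc3[C:2](=[C:6](CCc3c2)CN(C)C)c2cc(ccc2)O)ccc1C(F)(F)F`

C2 carries O4 of the acetate group, the hydroxyphenyl group and the fused aryl ring. Its neighbour C6 carries H6 and the dimethylaminomethyl group. O8 is the carbonyl oxygen on C5.

As drawn, the step is a loss of acetic acid from an acetate.

Three bonds are drawn to change: O8-H6 forms, while O4-C2 and C6-H6 break. In the product C2-C6 is a double bond, C5-O8 has dropped to a single bond and C5-O4 has risen to a double bond.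

What could one say from the structures alone? A forecaster tried exactly that. The forecaster pictured a tight ion pair at the transition state, with a cation developing at C2. The forecaster reasoned that the O4-C2 cleavage would run ahead of the proton transfer. The forecaster thought that a tertiary and doubly benzylic C2 should stabilise this charge separation and lower the barrier. The forecaster judged that the trifluoromethyl group and the meta hydroxyl group would limit this help. The forecaster reasoned that nothing in the gas phase would support the charge separation. The forecaster argued that an ion-pair-like structure should make O8 quite basic and the C6-H6 bond acidic. The forecaster expected H6 to sit roughly central between C6 and O8, a little closer to C6.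

Now the saddle point itself. The calculation's optimised structure has lengths of 1.50 Å for O8-H6 and 2.34 Å for O4-C2 and 1.22 Å for C6-H6 at the saddle. Set beside that stands O4-C2 at 1.46 Å in the path's first minimum, along with C6-H6 of length 1.09 Å at the reactant end. The other side of the step has O8-H6 measuring 1.02 Å at the product end.

On the oxygen side of H6, the blind forecast of 1.34 Å for O8-H6 at the transition state lay 0.16 Å too short. The forecast of 1.29 Å for C6-H6 was 0.07 Å too long.

Next, the bonding in that one picture. GFN2-xTB provided the Wiberg bond orders. The bond being broken and the bond being made carry an O4-C2 bond order of 0.13 at the saddle point and an O8-H6 bond order of 0.23. The bond from H6 to carbon shows a C6-H6 bond order of 0.57. Within the acetate group the calculation gives a C5-O8 bond order of 1.40 and a C5-O4 bond order of 1.53. In the ring there is a C2-C6 bond order of 1.26.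

Now for the energy: gas-phase electronic energy is meant, counted from the reactant-side minimum. The geometries and energies were obtained with OrbMol v2 (a neural network potential). The potential imitates ωB97M-V/def2-TZVPD. A small network taught on like steps at the potential's target DFT level adjusted the electronic energies and left the geometries unchanged.

For the height of the step, the calculation offers a barrier that comes to 44.3 kcal/mol. The blind guess of 33.0 kcal/mol for the barrier lay 11.3 kcal/mol too low. The path was followed from a single starting conformer.

For the step as a whole there is a reaction energy that comes to -6.0 kcal/mol from start to end of the path, with the products still together as one complex. The electronic energies contain no zero-point energy, while a hydrogen moves in this step. A hydrogen bond that is not drawn joins the former H6 to a nitrogen at the end. A hydrogen bond that is not drawn joins a hydroxyl hydrogen to O4 at the end.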